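Every bond stays the same on both sides of the step you asked about, and both ends are drawn alike: `c1c[nH]c(=O)c(c1)[C@H](c1ccc(cc1)Cl)OC1CN([C:5]([N:3]2[CH2:4][CH2:1][CH2:2][CH2:7][CH2:6]2)=[O:8])C1`.
The motion is a piperidine ring passing out of its chair.
The moving atoms are C4, C1, C2, C7, C6 and N3, and the ring carbons carry only hydrogens.
N3 is the ring's one link outward: it is bonded to the carbonyl carbon C5, which bears O8 and leads on to the azetidine nitrogen.
Beyond the azetidine, an ether oxygen joins a stereocentre bearing a chlorophenyl ring and a pyridone ring, all of them several bonds from the moving atoms.
The drawing leaves questions open.
What shape does the ring reach, and how deep is its pucker along the way?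
Does N3 stay pyramidal, and does the urea unit stay flat about C5-N3?
OrbMol v2 (a neural network potential) produced both energies and geometries.
The ring sets out as a chair and ends as a twist-boat.
The ring's puckering amplitude goes from 0.56 Å in the chair to 0.59 Å in the transition structure and to 0.75 Å in the twist-boat.
In the chair the total of the bond angles around N3 is about 350°, at the transition state 358°, in the twist-boat about 355°.
The departure from flat about C5-N3 measures about 15° at the saddle point.
The potential approximates ωB97M-V in def2-TZVPD.
And what does the trip cost in energy?
The zero is the first minimum, with gas-phase electronic energy.
The step has a barrier of 7.8 kcal/mol.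
The path started from one starting conformer.
The second minimum sits 3.8 kcal/mol above the first.
From there the ring faces a barrier of 4.0 kcal/mol for the way back.
The inverted chair lies beyond this step and was not calculated.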